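Note to self on the rearrangement of `C/[CH:9]=[CH:7]\N[N:2](C)[C:3](=O)O` into `C[C@@H](C(=O)O)[C@@H]1NN1C`.

On first seeing the structures, the forecaster thought of an acyl transfer within one molecule, fused with a ring closure. What can be read off the drawing is this. The carboxyl carbon C3 sits on N2, the methyl-bearing nitrogen. The other nitrogen carries the alkene through C7, and C9 is the alkene carbon with the methyl group. In the product, C3 is attached to C9, and N2 is attached to C7, so the two nitrogens and C7 make a ring of three atoms. The labelled reaction, to keep the numbering straight, is `C/[CH:9]=[CH:7]\N[N:2](C)[C:3](=O)O>>C[C@@H:9]([C:3](=O)O)[C@@H:7]1N[N:2]1C`.

The forecaster reasoned that C9 should be the nucleophilic end of the alkene and that C7 should be the electrophilic end. It pictured C9 attacking C3 while N2 lets go of C3 and then closes onto C7. The forecaster argued that a four-membered cyclic arrangement would make the transition state tight and costly to reach. It reasoned that the small ring with two nitrogens in the product would add to the cost, so a high barrier was expected. The forecaster thought that the methyl group on N2 would make N2 a better nucleophile toward C7 but a poorer leaving group from C3. For the geometry, the forecaster expected N2-C3 to be stretched a long way at the saddle point. It expected N2-C7 to be on its way to a bond, since the ring closure should trail the acyl departure only slightly. The forecaster concluded that the transition state would be late, since the carbon-carbon bond to C3 should also be largely made and the product should lie above the reactant.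

Now the calculation, starting with geometry. The reacting atoms N2, C3, C9 and C7 form a ring of four atoms at the transition state. The bond I check to begin with is the one that has to give way, N2-C3. The optimised structures show an N2-C3 distance of 1.37 Å at the reactant end of the path and an N2-C3 distance of 1.55 Å at the transition state. The forecast of 2.05 Å for N2-C3 was 0.50 Å too long.

Next, the ring-closing contact. At the saddle point there is an N2-C7 distance of 1.78 Å, against an N2-C7 distance of 1.43 Å at the product end of the path. On that distance, the blind forecast of 1.95 Å for N2-C7 at the transition state was 0.17 Å too long. Setting the two bonds at N2 side by side, N2-C7 at the transition state, 1.78 Å, is longer than N2-C3, 1.55 Å. For completeness, the carbon-carbon contact has a C3-C9 distance of 1.94 Å at the transition state and a C3-C9 distance of 1.52 Å at the product end of the path.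

Energies come next, and the convention has to be fixed for them: the level is ωB97M-V/def2-TZVP//B3LYP-D3(BJ)/def2-SVP in the gas phase and the energies are given in electronic energy, unless something else is named; a barrier is counted from the minimum at the reactant end of the path. The products sit at a reaction energy of 11.9 kcal/mol in electronic energy between the minima at the two ends of the path at ωB97M-V/def2-TZVP//B3LYP-D3(BJ)/def2-SVP in the gas phase. The climb to the saddle point comes out as a 74.6 kcal/mol barrier in electronic energy above the minimum at the reactant end of the path at ωB97M-V/def2-TZVP//B3LYP-D3(BJ)/def2-SVP in the gas phase. The blind forecast of 52.0 kcal/mol for the barrier in electronic energy above the minimum at the reactant end of the path at ωB97M-V/def2-TZVP//B3LYP-D3(BJ)/def2-SVP in the gas phase was 22.6 kcal/mol too low.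

What remains is how far each bond has come at the top, and that needs bond orders. A word on definitions: the bond orders are of Wiberg's kind, in the IAO basis and the charges are IAO charges, at B3LYP-D3(BJ)/def2-SVP. For the two new bonds, the bond order of C3-C9 at the transition state, 0.48, and that of N2-C7, 0.47, are about the same. The other two entries in my notes are an N2-C3 bond order of 0.78 at the transition state and a C7-C9 bond order of 1.24. Expressed as progress, C3-C9 has covered 51% of the way to its product bond order, and N2-C7 has covered 48% of the way to its product bond order. For the acyl departure, N2-C3 has covered 32% of the way to its product bond order. By this measure the ring closure leads the acyl departure, so the forecast that it would trail does not hold. Comparing the two bonds at C3, at the transition state, N2-C3 is less advanced than C3-C9. As for the course of the whole thing, along the path the bonds change in one stage. Over the set, on average the three forming and breaking bonds stand at 43% of their change in bond order at the transition state. That brings me to where the saddle point lies along the path: the blind forecast that the transition state would be late does not hold: the transition state is central.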